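`C=C/[CH:8]=[N+:7](/C)[O-:4].CN(C)C(=O)[C:6]#[N:2]`

On the nitrone, C8 carries a vinyl group and one hydrogen, and N7 carries a methyl group; on the nitrile, C6 carries the carbonyl carbon of a dimethylamide group, and N2 carries nothing else: `C=C/[CH:8]=[N+:7](/C)[O-:4].CN(C)C(=O)[C:6]#[N:2]>>C=C[C@@H:8]1[N:7](C)[O:4][C:6](C(=O)N(C)C)=[N:2]1`. The step drawn here, read from left to right, is a 1,3-dipolar cycloaddition of a nitrone to a nitrile.

Three atoms of the nitrone react: C8, double-bonded to N7, and O4, single-bonded to N7. N7 is drawn with a formal positive charge and O4 with a formal negative charge. The vinyl group hangs off C8, and its double bond is drawn unchanged on both sides of the arrow. In the nitrile, the reacting pair is C6 and N2, joined by a triple bond at the end of the molecule. The amide carbonyl stands directly on C6, and the amide nitrogen beyond it carries two methyl groups; both are drawn unchanged.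

Two bonds form. C8-N2 forms between the carbon end of the nitrone and the nitrile nitrogen, and O4-C6 forms between the oxygen end of the nitrone and the nitrile carbon. C8-N7 drops to a single bond, and N2-C6 drops to a double bond. At the saddle point the reacting atoms form a ring of five atoms.

Nothing leaves, and every atom of both molecules ends up in the product. That product has a new ring of five atoms, holding one oxygen and two nitrogens, and it is drawn with no formal charges. C8 is now a stereocentre bearing hydrogen, the vinyl group, N7 and N2, and C6 bears O4 and the amide carbonyl.

Counted from the separated molecules: electronic energies, gas phase, geometries from B3LYP-D3(BJ)/def2-SVP throughout. At M06-2X/def2-TZVP this step's barrier is 14.1 kcal/mol, at ωB97M-V/def2-TZVP 11.9 kcal/mol: a move by -2.2 kcal/mol. That move has a median of -1.3 kcal/mol in its class (49 steps computed alike) and runs from -1.9 kcal/mol to -0.8 kcal/mol in eight of ten: this step lies under the lower end of that span. What to allow for on a next step of this class computed alike: 0.6 kcal/mol around the barrier at M06-2X/def2-TZVP with the class's median added, as in eight of ten or more of these steps. For this step the sum did not come within the allowance: 12.8 kcal/mol, 0.9 kcal/mol from its barrier at ωB97M-V/def2-TZVP; without the median added the miss is 2.2 kcal/mol; this step is itself among the 49 steps counted.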